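Start by looking at what sits on the reacting atoms in `N#Cc1ccc([N:9]=[N+:5]=[N-:3])cc1.C[C:8]#[C:1]CO>>C[c:8]1[n:3][n:5][n:9](-c2ccc(C#N)cc2)[c:1]1CO`. In the azide, N9 carries an aryl ring with a cyano group para to it, N5 stands in the middle of the chain with a formal plus charge, and N3 stands at the end with a formal minus charge. In the other partner, C1 and C8 are joined by a triple bond; C8 bears a methyl group and C1 bears a hydroxymethyl group. Which bonds must form? You need two new ones, N9-C1 and N3-C8. Count around the product and you find a five-membered ring.

The step drawn here, read from left to right, is a 1,3-dipolar cycloaddition of an azide to an alkyne.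

Where does the geometry come from? The saddle point and the minima on both sides were optimised at B3LYP-D3(BJ)/def2-SVP, and every other level you meet here is a single point on those geometries. So ask yourself two things: how high is the barrier, and how far does the number differ from level to level?

The setting, unless another is named: electronic energy, B3LYP-D3(BJ)/def2-SVP, the gas phase, with a barrier measured from the complex of the two partners. For this step the calculation gives a barrier of 21.0 kcal/mol at B3LYP-D3(BJ)/def2-SVP in the gas phase, in electronic energy, above the complex of the two partners. Across the whole step it finds a -61.2 kcal/mol reaction energy at B3LYP-D3(BJ)/def2-SVP in the gas phase, in electronic energy, between the minima at the two ends of the path.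

Now begin with the level that keeps the functional's name and has another basis set. Single points there give a barrier of 21.0 kcal/mol at B3LYP/6-31G(d)//B3LYP-D3(BJ)/def2-SVP in the gas phase, in electronic energy, above the complex of the two partners. For the step as a whole they give a -60.6 kcal/mol reaction energy at B3LYP/6-31G(d)//B3LYP-D3(BJ)/def2-SVP in the gas phase, in electronic energy, between the minima at the two ends of the path. From B3LYP-D3(BJ)/def2-SVP to B3LYP/6-31G(d)//B3LYP-D3(BJ)/def2-SVP the barrier, counted from the complex of the two partners, moves by 0.0 kcal/mol: the two values count as about the same; both barriers are in electronic energy in the gas phase.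

The next level keeps that basis set and changes the functional. What does M06-2X/6-31G(d) give you? Here the step shows a barrier of 24.6 kcal/mol at M06-2X/6-31G(d)//B3LYP-D3(BJ)/def2-SVP in the gas phase, in electronic energy, above the complex of the two partners. Beside it stands a -67.2 kcal/mol reaction energy at M06-2X/6-31G(d)//B3LYP-D3(BJ)/def2-SVP in the gas phase, in electronic energy, between the minima at the two ends of the path. From B3LYP-D3(BJ)/def2-SVP to M06-2X/6-31G(d)//B3LYP-D3(BJ)/def2-SVP the barrier, counted from the complex of the two partners, rises by 3.6 kcal/mol; both barriers are in electronic energy in the gas phase.

Last comes the basis set you began with, under another functional. The calculation arrives at a barrier of 20.6 kcal/mol at PBE0-D3(BJ)/def2-SVP//B3LYP-D3(BJ)/def2-SVP in the gas phase, in electronic energy, above the complex of the two partners. Alongside it you have a -70.5 kcal/mol reaction energy at PBE0-D3(BJ)/def2-SVP//B3LYP-D3(BJ)/def2-SVP in the gas phase, in electronic energy, between the minima at the two ends of the path. From B3LYP-D3(BJ)/def2-SVP to PBE0-D3(BJ)/def2-SVP//B3LYP-D3(BJ)/def2-SVP the barrier, counted from the complex of the two partners, moves by 0.4 kcal/mol: the two values count as about the same; both barriers are in electronic energy in the gas phase.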